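`CC(=O)O[C@@:7]1(C)[CH:3]=[CH:1][C:4]1=O`

Notes on what "the barrier" means for one saddle point. The reactant has a four-membered ring. C7 carries the acetoxy group, bonded through its ester oxygen, and a methyl group. C4 is the ring ketone carbon and is bonded to C7. C3 and C1 are the two remaining ring carbons, joined by the double bond, each with one hydrogen; C3 is attached to C7 and C1 to C4. The step as drawn: `CC(=O)O[C@@:7]1(C)[CH:3]=[CH:1][C:4]1=O>>CC(=O)O/[C:7](C)=[CH:3]\[CH:1]=[C:4]=O`

As drawn, from left to right, this step is an electrocyclic ring opening of a cyclobutenone to a vinylketene.

C4-C7 breaks. C1-C3 drops to a single bond. C3-C7 rises to a double bond. C4-C1 rises to a double bond. On the right, C4 keeps its oxygen, and the acetoxy and methyl groups stay on C7. That much comes from the drawing. What stays open: how high is the climb to the saddle point, what happens to that figure when the kind of energy changes, what happens when the level changes, and where does the step end in energy?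

The reference for everything below: the level here is ωB97M-V/def2-TZVP//B3LYP-D3(BJ)/def2-SVP in the gas phase and the kind of energy electronic energy, save where another is named; a barrier is measured from the reactant at its lowest located minimum. The step then has a barrier above the reactant at its lowest located minimum, in electronic energy at ωB97M-V/def2-TZVP//B3LYP-D3(BJ)/def2-SVP in the gas phase that comes to 36.0 kcal/mol.

Now the kinds of energy, one at a time, all for the same saddle point. Zero-point energy comes in next, and the step shows a barrier above the reactant at its lowest located minimum, in electronic energy with zero-point energy at ωB97M-V/def2-TZVP//B3LYP-D3(BJ)/def2-SVP in the gas phase that comes to 33.8 kcal/mol. The enthalpy of activation is the difference in enthalpy between the saddle point and the reactant, the heat taken up at constant pressure in reaching the saddle point. In these terms the step has a barrier above the reactant at its lowest located minimum, in enthalpy at ωB97M-V/def2-TZVP//B3LYP-D3(BJ)/def2-SVP in the gas phase that comes to 34.1 kcal/mol. Moving on to free energy, the calculation arrives at a barrier above the reactant at its lowest located minimum, in free energy (harmonic, 1 atm) at ωB97M-V/def2-TZVP//B3LYP-D3(BJ)/def2-SVP in the gas phase that comes to 32.7 kcal/mol. What about the treatment of low modes? That choice brings a barrier above the reactant at its lowest located minimum, in free energy (low modes after Grimme, 1 atm) at ωB97M-V/def2-TZVP//B3LYP-D3(BJ)/def2-SVP in the gas phase that comes to 33.3 kcal/mol. And the standard state? The other state gives a barrier above the reactant at its lowest located minimum, in free energy (harmonic, 1 M) at ωB97M-V/def2-TZVP//B3LYP-D3(BJ)/def2-SVP in the gas phase that comes to 32.7 kcal/mol. With the low modes treated as just above, that state brings a barrier above the reactant at its lowest located minimum, in free energy (low modes after Grimme, 1 M) at ωB97M-V/def2-TZVP//B3LYP-D3(BJ)/def2-SVP in the gas phase that comes to 33.3 kcal/mol.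

Next question: what happens when the geometries stay and the level is swapped? The barrier in electronic energy above the reactant at its lowest located minimum in the gas phase, always with the saddle point and the minima on both sides as optimised at B3LYP-D3(BJ)/def2-SVP, comes to 32.0 kcal/mol at B3LYP-D3(BJ)/def2-SVP, 30.6 kcal/mol at B3LYP-D3(BJ)/def2-TZVP, 35.7 kcal/mol at M06-2X/6-311+G(d,p), 33.6 kcal/mol at PBE0-D3(BJ)/def2-TZVP and 36.0 kcal/mol at ωB97M-V/def2-TZVP. Taking the shifts one by one, with B3LYP-D3(BJ)/def2-SVP as the reference, B3LYP-D3(BJ)/def2-TZVP//B3LYP-D3(BJ)/def2-SVP gives a barrier, counted from the reactant at its lowest located minimum, that is 1.4 kcal/mol lower, in electronic energy in the gas phase. Next, with B3LYP-D3(BJ)/def2-SVP as the reference, M06-2X/6-311+G(d,p)//B3LYP-D3(BJ)/def2-SVP gives a barrier, counted from the reactant at its lowest located minimum, that is 3.7 kcal/mol higher, in electronic energy in the gas phase. Then, with B3LYP-D3(BJ)/def2-SVP as the reference, PBE0-D3(BJ)/def2-TZVP//B3LYP-D3(BJ)/def2-SVP gives a barrier, counted from the reactant at its lowest located minimum, that is 1.6 kcal/mol higher, in electronic energy in the gas phase.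

Where does the step lead?

The step has a reaction energy between the minima at the two ends of the path, in electronic energy at B3LYP-D3(BJ)/def2-SVP in the gas phase that comes to -9.3 kcal/mol. It also has a reaction energy between the minima at the two ends of the path, in electronic energy at ωB97M-V/def2-TZVP//B3LYP-D3(BJ)/def2-SVP in the gas phase that comes to -4.3 kcal/mol.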